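`COc1ccccc1[C:1]#[C:4][CH2:8][O:9][CH:7]=[CH2:6]`

Which bonds change in the reaction below, and what barrier and margin go with it? An aryl ring sits on the alkyne carbon C1 and a vinyl group on the ether oxygen O9 in `COc1ccccc1[C:1]#[C:4][CH2:8][O:9][CH:7]=[CH2:6]>>COc1ccccc1[C:1]([CH2:6][CH:7]=[O:9])=[C:4]=[CH2:8]`. The step drawn here, read from left to right, is a propargyl Claisen-type [3,3]-sigmatropic rearrangement to an allene.

The reactant, `[CH2:6]=[CH:7][O:9][CH2:8][C:4]#[C:1]c1ccccc1OC`, is an ether whose oxygen O9 carries two different carbon chains. One is the vinyl group: C7 is bonded to O9 and bears one hydrogen, and C6, the other atom of its double bond, is a terminal methylene. The other chain is propargylic: C8 is a methylene bonded to O9 and to C4, and C4 is triply bonded to C1. C4 bears no hydrogen and no group beyond C1 and C8. The aryl ring on C1 is a benzene ring with a methoxy group on the carbon next to the point of attachment, and neither the ring nor the methoxy group has a bond on the list of changes.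

One new bond forms: C6-C1 joins the methylene end of the vinyl group to the aryl-bearing alkyne carbon. One bond breaks: O9-C8, the link between the ether oxygen and the propargylic methylene. Four bonds change order. C7-O9 rises to a double bond, and C6-C7 drops to a single bond. C8-C4 rises to a double bond, and C4-C1 drops from a triple to a double bond. At the saddle point, the atoms C6, C7, O9, C8, C4 and C1 form a ring of six atoms.

The product, `[CH2:8]=[C:4]=[C:1]([CH2:6][CH:7]=[O:9])c1ccccc1OC`, is new in two groups: an aldehyde at C7, and an allene over C1, C4 and C8, with C8 as its methylene end. C1 now bears the aryl ring and the methylene C6.

B3LYP-D3(BJ)/def2-SVP for energies, geometries and harmonic frequencies alike, an ideal gas at 298.15 K and 1 atm; in this class one molecule passes through the saddle point, and barriers count from the reactant at its lowest located minimum. The Gibbs free energy of activation is the electronic barrier plus the changes in zero-point energy and thermal enthalpy, plus the entropy term, which is minus the temperature times the change in entropy. This reaction's barrier: 28.2 kcal/mol in electronic energy, 28.0 kcal/mol in free energy; the correction is -0.2 kcal/mol. 177 reactions counted for the class: a median correction of -0.6 kcal/mol, four in five between -1.4 kcal/mol and +0.5 kcal/mol; here it lies inside that range. For a further reaction of the class: its electronic barrier less 0.6 kcal/mol, margin 1.1 kcal/mol: enough in at least four of five counted reactions. Here: 27.6 kcal/mol with the median correction, 28.0 kcal/mol by the calculation: 0.4 kcal/mol apart, inside the margin.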